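`C[CH2:7][OH:3].FC(F)[C:8](c1ccncc1)=[O:5]>>C[CH:7]=[O:3].FC(F)[C@H:8](c1ccncc1)[OH:5]`

`C[CH2:7][OH:3].COc1ccccc1[C:8](C(F)F)=[O:5]>>C[CH:7]=[O:3].COc1ccccc1[C@H:8](C(F)F)[OH:5]`

One class holds both reactions shown: taken from left to right as drawn, either one is an uncatalysed transfer of two hydrogens from an alcohol to a carbonyl group.

The single change between the two structures is the ring group on C8. The 4-pyridyl member has a pyridine ring joined to C8 through the ring carbon opposite the ring nitrogen. The 2-methoxyphenyl member has a benzene ring joined to C8, with a methoxy group on the ring carbon next to the point of attachment. The left-hand side of each reaction holds two molecules: ethanol, in which C7 bears H7 and O3 bears H3, and a ketone, in which C8 is double-bonded to O5 and also bears a difluoromethyl group. The right-hand side holds acetaldehyde and a secondary alcohol, in which C8 bears the former H7 and O5 bears the former H3. H7-C8 is a new bond and H3-O5 is a new bond. H7-C7 is lost and O3-H3 is lost. C7-O3 rises to a double bond and C8-O5 drops to a single bond. On the left-hand side the changed group stands in the ketone, directly on C8, an atom whose bonds change. On the right-hand side it stands directly on C8 again, now in the alcohol, and acetaldehyde carries no part of it. The ring nitrogen of the one member and the methoxy group of the other lie further off, beyond the ring carbon attached to C8.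

Only the medium changes; the reaction energies stay electronic and at B3LYP-D3(BJ)/def2-SVP; the same structures, those optimised in the gas phase, are used in both media; lower means more negative or less positive, and a lower member is named only where the two differ by more than 1.0 kcal/mol; a reaction energy is, for both members, the difference between the separate, relaxed molecules of the two sides, left-hand side subtracted from right-hand side.

Taken in the gas phase, the reaction energy is -3.5 kcal/mol in the 4-pyridyl member's case and -4.2 kcal/mol in the 2-methoxyphenyl member's: too close to call, the difference being 0.7 kcal/mol.

For the reaction energy in a conductor-like polarizable continuum model of acetonitrile the calculation returns -5.1 kcal/mol for the 4-pyridyl member and -3.9 kcal/mol for the 2-methoxyphenyl member, so that the 4-pyridyl member lies 1.2 kcal/mol lower.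

The difference, the 2-methoxyphenyl member's reaction energy less the 4-pyridyl member's, is what a formal exchange would cost or give: the 2-methoxyphenyl member's reaction forwards together with the 4-pyridyl member's backwards.

The step from the gas phase to the conductor-like model of acetonitrile changes the reaction energy of the 4-pyridyl member by -1.6 kcal/mol and that of the 2-methoxyphenyl member by +0.3 kcal/mol: the difference goes from -0.7 kcal/mol to +1.2 kcal/mol, a change of 1.9 kcal/mol.

In this class, where 242 pairs of 215 reactions are counted, by size, reaction energies shift by 0.8 kcal/mol in the median and differences change by 0.5 kcal/mol; eight in ten differences change by no more than 1.1 kcal/mol; 153 pairs can be ranked in the gas phase, and in the conductor-like model of acetonitrile the ranking is unchanged in 143, reversed in none and lost, as too close, in 10; this pair was itself counted.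

If a further pair from the class is to be judged, estimate the difference in the conductor-like model of acetonitrile by the one in the gas phase; eight times out of ten the two lie within 1.1 kcal/mol; the lower member stays the lower in 143 of 153 pairs that can be ranked; for a single reaction energy the median shift is 0.8 kcal/mol, above the difference's 0.5 kcal/mol yet under two times that; the 1.1 kcal/mol reflects how the differences scatter, not how accurate the continuum model is.

In this pair the difference changes by 1.9 kcal/mol, outside the rule's 1.1 kcal/mol; in the gas phase no lower member can be named, while in the conductor-like model of acetonitrile the 4-pyridyl member lies lower.

How often such an estimate holds was counted on some computed cases of the class; for further cases it may hold less often.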